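On seeing the structures, the forecaster thought of the nitro group before anything else. The drawn step is `Fc1ccc([N:2]=[N+:4]=[N-:5])cc1.O=[N+]([O-])[C:3]1=[CH:9]CCC1>>O=[N+]([O-])[C@:3]12CCC[C@H:9]1[N:5]=[N:4][N:2]2c1ccc(F)cc1`. The step drawn here, read from left to right, is a 1,3-dipolar cycloaddition of an azide to an alkene. Partner A is `[N-:5]=[N+:4]=[N:2]c1ccc(F)cc1`, which bears N2, N4 and N5, and partner B is `O=[N+]([O-])[C:3]1=[CH:9]CCC1`, which bears C3 and C9.

Read from the drawing, partner A carries a fluorophenyl ring on N2, and its three nitrogens run in a chain from N2 through N4 to N5. N4 bears the formal positive charge of the azide and N5 the formal negative charge. Partner B is a ring of five carbons whose double bond joins C3 and C9. The nitro group stands on C3, and C9 bears a hydrogen. Two new bonds are drawn, N2-C3 and N5-C9, and they close a ring that contains N2, N4, N5, C9 and C3. C3-C9 drops to a single bond, and so does N2-N4. In the product C3 carries no hydrogen and is bonded to the nitro nitrogen, N2, C9 and a ring carbon.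

From here the forecaster reasoned that the nitro group would pull electrons out of the double bond. It argued that the azide's highest occupied orbital and the alkene's lowest unoccupied orbital would then be the pair that mattered. The forecaster expected the largest coefficients of those orbitals to sit on N2 and on C9. It judged the pairing of N2 with C3 and of N5 with C9 to be electronically mismatched. It reasoned that this mismatch would keep the barrier above that of a well-matched azide addition. The bond from the terminal N5 to C9 should be the shorter one at the saddle point. N2-C3 should stay long because it forms at a fully substituted carbon beside a nitro group and on a nitrogen bearing an aryl ring. The forecaster concluded that both lengths would stay distant from their final values and that the ring closure would be incomplete. It pictured an alkene that had only partly lost its double-bond character. The forecaster inferred from this a transition state early on the path.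

The calculation now takes over, and the overall form of the path comes first: the path has a single stage. The optimised structure of the saddle point has N2-C3 at 2.20 Å at the transition state, and the forecast of 2.45 Å for N2-C3 was 0.25 Å too long. Across the new ring stands N5-C9 at 2.03 Å, and the forecast of 2.05 Å for N5-C9 was 0.02 Å too long, which counts as a hit. For scale, the path ends with N2-C3 at 1.44 Å at the product end of the path and N5-C9 at 1.47 Å.

The energies are the next question. For these, what follows is electronic energy at ωB97M-V/def2-TZVP on geometries from B3LYP-D3(BJ)/def2-SVP in the gas phase, with each barrier counted from the separated molecules, wherever nothing else is named. Between the two sides of the step the calculation places a reaction energy that comes to -34.0 kcal/mol between the separate, relaxed molecules of the two sides, in electronic energy at ωB97M-V/def2-TZVP//B3LYP-D3(BJ)/def2-SVP in the gas phase. The saddle point can also be taken apart, with each partner held in its distorted shape and considered alone, and this asks where the energy of the climb goes. The 22.6 kcal/mol of electronic energy to distort partner A, the 8.1 kcal/mol of electronic energy to distort partner B and the electronic interaction energy of -22.4 kcal/mol between them add up to the barrier of 8.3 kcal/mol in electronic energy above the separated molecules at B3LYP-D3(BJ)/def2-SVP in the gas phase. Set side by side, the electronic distortion energy of partner A at B3LYP-D3(BJ)/def2-SVP in the gas phase, 22.6 kcal/mol, is larger than that of partner B, 8.1 kcal/mol. The height of the saddle point depends on the method applied to these fixed geometries. The barrier in electronic energy above the separated molecules in the gas phase, always with the saddle point and the minima on both sides as optimised at B3LYP-D3(BJ)/def2-SVP, comes to 8.3 kcal/mol at B3LYP-D3(BJ)/def2-SVP, 17.8 kcal/mol at M06-2X/def2-TZVP, 12.6 kcal/mol at PBE0-D3(BJ)/def2-TZVP, 13.7 kcal/mol at ωB97X-D/6-311+G(d,p) and 14.9 kcal/mol at ωB97M-V/def2-TZVP. The blind forecast of 17.0 kcal/mol for the barrier in electronic energy above the separated molecules at ωB97M-V/def2-TZVP//B3LYP-D3(BJ)/def2-SVP in the gas phase was 2.1 kcal/mol too high.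

How far has the electronic structure moved at the saddle point? By bond order is meant the Wiberg bond order in the IAO basis, by charge the IAO charge, at B3LYP-D3(BJ)/def2-SVP. For the nitrogen that bears the aryl ring, the calculation has N2 with a charge of -0.25 e at the reactant end of the path, and the saddle point has N2 with a charge of -0.17 e at the transition state. For the carbon that bears the nitro group, the same two points give C3 with a charge of 0.03 e at the reactant end of the path and C3 with a charge of 0.06 e at the transition state. Taken as whole molecules, the two partners show a net charge of 0.00 e on partner A at the transition state and a net charge of 0.00 e on partner B at the transition state. Among the bonds of the starting molecules, the saddle point carries C3-C9 with a bond order of 1.42 at the transition state, N2-N4 with a bond order of 1.40 and N5-N4 with a bond order of 2.07. The new bonds appear as N2-C3 with a bond order of 0.28 and N5-C9 with a bond order of 0.41. As a measure of progress, N2-C3 has covered 28% of the way to its product bond order, and N5-C9 has covered 42% of the way to its product bond order. On average the two forming bonds stand at 35% of their change in bond order. The blind forecast that the transition state would be early holds: this is an early transition state.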